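`CC(C)[N+:2]([BH-:5](C)C)=[CH2:6]>>CC(C)[N:2]([B:5](C)C)[CH3:6]`

`C[BH-:5](C)[N+:2](c1cccc(Cl)c1)=[CH2:6]>>C[B:5](C)[N:2](c1cccc(Cl)c1)[CH3:6]`

The pair shown is made of two reactions of a single class: from left to right as drawn, a hydride shift from boron to carbon in the Lewis adduct of a borane and an imine each time.

Both reactions share one core of reacting atoms. On the left-hand side of the isopropyl member and of the 3-chlorophenyl member alike, boron B5 carries hydrogen H5 and two methyl groups and is bonded to nitrogen N2, which is joined by a double bond to the methylene carbon C6. N2 bears a formal positive charge and B5 a formal negative charge. On the right-hand side of each member stands a molecule with neither formal charge, in which C6 is a methyl carbon on N2 and B5 carries its two methyl groups and N2 as its three substituents. H5-C6 is the new bond, B5-H5 is lost, and C6-N2 drops to a single bond; these changes are the same in both members. The one group that is changed is the remaining substituent on N2: an isopropyl group in the isopropyl member, a 3-chlorophenyl group in the 3-chlorophenyl member. On each side it stands on N2, itself an atom whose bonds change. The chlorine lies further off, at the meta position of the ring relative to the carbon bonded to N2.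

Neither kind of energy has structures of its own: structures and harmonic frequencies are those of B3LYP-D3(BJ)/def2-SVP; only the kind of energy changes; level and medium stay B3LYP-D3(BJ)/def2-SVP and the gas phase; for both members the reaction energy is taken between the reactant and the product, each at its lowest located minimum, right-hand side less left-hand side; two reaction energies within 1.0 kcal/mol of each other are too close to call; otherwise the more negative one is named as the lower; each free energy is that of ideal gases at 1 atm and 298.15 K. The isopropyl member has a reaction energy of -33.7 kcal/mol in electronic energy, the 3-chlorophenyl member one of -37.9 kcal/mol; the 3-chlorophenyl member's reaction energy is the lower of the two, by 4.2 kcal/mol. In free energy, -33.1 kcal/mol is computed as the reaction energy of the isopropyl member, -38.3 kcal/mol as that of the 3-chlorophenyl member; the 3-chlorophenyl member's reaction energy is the lower of the two, by 5.2 kcal/mol. On paper, the 3-chlorophenyl member's reaction forwards and the isopropyl member's backwards add up to an exchange, whose energy is the 3-chlorophenyl member's reaction energy less the isopropyl member's. As the kind of energy changes, the isopropyl member's reaction energy shifts by +0.6 kcal/mol, the 3-chlorophenyl member's by -0.4 kcal/mol; the difference was -4.2 kcal/mol and becomes -5.2 kcal/mol: a change of 1.0 kcal/mol. Within the class (115 counted pairs from 80 reactions), a pair's difference changes by a median of 0.6 kcal/mol, against 2.0 kcal/mol for a reaction energy alone, both as sizes; in eight pairs out of ten the change is 1.2 kcal/mol or less; a lower member is named in electronic energy in 79 pairs; in free energy that member stays lower in 63, gives way in none, and the call is too close in 16; that count includes this pair. For a pair of the class that was not counted, take the difference in free energy to be its value in electronic energy: within 1.2 kcal/mol of that value eight times out of ten; of the 79 ranked pairs the ranking survives in 63; the 0.6 kcal/mol of a difference compares with 2.0 kcal/mol for a reaction energy on its own: at least double; the counts compare one setting with the other and give no verdict on the harmonic treatment. The rule, applied to this pair, misses by 1.0 kcal/mol, within the 1.2 kcal/mol allowed; and the 3-chlorophenyl member keeps the lower reaction energy from electronic energy to free energy.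

How often such an estimate holds was counted on some computed cases of the class; for further cases it may hold less often.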